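Start with what you can read off the drawing, `COC(=O)O[C@@H]1C[C@H:3]2[CH:9]=[N:4][C@@H:6]1[N:7]=[N:5]2>>COC(=O)O[C@@H]1C[CH:3]=[CH:9][N:4]=[CH:6]1.[N:5]#[N:7]`. C3 and C6 are the two bridgeheads of a bridged skeleton, and each of its three bridges holds two atoms: C9 double-bonded to N4, N5 double-bonded to N7, and a saturated pair of carbons. What sits on or next to the reacting atoms? C3 carries a hydrogen and has the methylene carbon of the saturated pair beside it. C6 also carries a hydrogen, and beside it stands the carbon that bears the methyl carbonate group. So that group sits on a neighbour of C6 and stands one atom further from C3.

Which bonds have to change? C3-N5 and N7-C6 break, and N5 and N7 leave as `N#N`. In the remaining ring, C3-C9 rises to a double bond, C6-N4 rises to a double bond, and N4-C9 drops to a single bond. The product `COC(=O)O[C@H]1C=NC=CC1` is a six-membered ring with one nitrogen. The step drawn here, read from left to right, is a retro-Diels-Alder loss of dinitrogen from the bridged adduct of an azine and an alkene or allene.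

So what is open? How high is the barrier, what is the reaction energy, and how far do those numbers differ from level to level? The saddle point and the minima on both sides were optimised at B3LYP-D3(BJ)/def2-SVP, and each further level here is a single point on those structures. Unless something else is named, an energy here is an electronic energy at B3LYP-D3(BJ)/def2-SVP in the gas phase and a barrier is counted from the reactant at its lowest located minimum.

What does the climb come to at the geometry's own level? The calculation gives a 7.1 kcal/mol barrier above the reactant at its lowest located minimum, in electronic energy at B3LYP-D3(BJ)/def2-SVP in the gas phase. For the step as a whole, you get a reaction energy that comes to -31.3 kcal/mol between the separate, relaxed molecules of the two sides, in electronic energy at B3LYP-D3(BJ)/def2-SVP in the gas phase.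

Now keep those structures and change the level. The first single point yields a 10.6 kcal/mol barrier above the reactant at its lowest located minimum, in electronic energy at ωB97M-V/def2-TZVP//B3LYP-D3(BJ)/def2-SVP in the gas phase. For the two sides of the step, you find a reaction energy that comes to -34.4 kcal/mol between the separate, relaxed molecules of the two sides, in electronic energy at ωB97M-V/def2-TZVP//B3LYP-D3(BJ)/def2-SVP in the gas phase. How far does that barrier stand from your starting number? Set against B3LYP-D3(BJ)/def2-SVP, ωB97M-V/def2-TZVP//B3LYP-D3(BJ)/def2-SVP raises the barrier, counted from the reactant at its lowest located minimum, by 3.5 kcal/mol; both barriers are in electronic energy in the gas phase.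

The second single point brings a 10.9 kcal/mol barrier above the reactant at its lowest located minimum, in electronic energy at ωB97X-D/6-311+G(d,p)//B3LYP-D3(BJ)/def2-SVP in the gas phase. Its figure for the two sides is a reaction energy that comes to -33.3 kcal/mol between the separate, relaxed molecules of the two sides, in electronic energy at ωB97X-D/6-311+G(d,p)//B3LYP-D3(BJ)/def2-SVP in the gas phase. And the distance from your starting number this time? Set against B3LYP-D3(BJ)/def2-SVP, ωB97X-D/6-311+G(d,p)//B3LYP-D3(BJ)/def2-SVP raises the barrier, counted from the reactant at its lowest located minimum, by 3.8 kcal/mol; both barriers are in electronic energy in the gas phase.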